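In the step `[N-:3]=[N+:2]=[O:9].COC(OC)/[CH:6]=[CH:4]\C>>COC(OC)[C@H:6]1[N:3]=[N:2][O:9][C@H:4]1C`, which bonds are new on the product side, which are gone, and what sits at the atoms that react? The alkene `COC(OC)/[CH:6]=[CH:4]\C` has a methyl group on C4 and, on C6, a carbon bearing two methoxy groups; these two substituents are drawn cis across the C4-C6 double bond, and each of C4 and C6 also carries one hydrogen. Its partner `[N-:3]=[N+:2]=[O:9]` is a chain of three atoms, with a formal negative charge on the terminal N3, a formal positive charge on the central N2, and O9 at the other terminus.

The step drawn here, read from left to right, is a 1,3-dipolar cycloaddition of nitrous oxide to an alkene.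

The product side holds one molecule, `COC(OC)[C@H:6]1[N:3]=[N:2][O:9][C@H:4]1C`, a ring of five atoms: C4, C6, N3, N2 and O9. Two bonds form: O9-C4 joins the oxygen to the carbon with the methyl group, and N3-C6 joins the terminal nitrogen to the carbon next to the two methoxy groups. C4-C6 drops to a single bond, and O9-N2 drops to a single bond. No bond breaks outright as drawn, and no atom leaves its partner. The product carries no formal charge on any atom, and C4 and C6 are both drawn as stereocentres.

Both levels are run on one set of geometries, from B3LYP-D3(BJ)/def2-SVP; the comparison is of electronic energies in the gas phase; reaction energies are differences between the separate, relaxed molecules of the two sides. At B3LYP/def2-SVP this step's reaction energy is -5.7 kcal/mol; at B3LYP-D3(BJ)/def2-SVP it is -10.7 kcal/mol: the reaction energy shifts by -5.0 kcal/mol. Within the class, over 284 counted steps, the same change of level shifts the reaction energy by -5.0 kcal/mol in the median, by -6.1 kcal/mol to -4.0 kcal/mol in eight of ten; this step, one of those counted, lies inside that span. With a further step of this class in hand, its reaction energy at B3LYP/def2-SVP less 5.0 kcal/mol stands for the one at B3LYP-D3(BJ)/def2-SVP, usually to within 1.1 kcal/mol (how far that span reaches from its median); what the margin covers is the shift's spread among the counted steps, not the error of either level. On this step -5.7 kcal/mol less 5.0 kcal/mol gives -10.7 kcal/mol, which is the value computed at B3LYP-D3(BJ)/def2-SVP to the tenth; without the median shift the two values lie 5.0 kcal/mol apart.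

How often such an estimate holds was counted on some computed cases of the class; for further cases it may hold less often.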